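Which bonds have to be made and which broken in `C[C:7]1=[C:3](C2CCCC2)[CH2:4][C:8](=[O:2])[CH2:9]1>>C[C:7]([C:3](C1CCCC1)=[CH2:4])=[CH2:9].[C-:8]#[O+:2]`?

C4-C8 and C9-C8 are the two bonds to break. The step drawn here, read from left to right, is a cheletropic loss of carbon monoxide from a cyclic ketone to a diene.

Start with the reactant. Its ring has five atoms, which run C8, C4, C3, C7, C9 and back to C8. C8 is the carbonyl carbon and holds O2 by a double bond. C4 and C9 are methylene groups, and each links C8 to one end of the ring's double bond, C3-C7. C3 bears a cyclopentyl group and C7 bears a methyl group. These two groups are the only substituents on the ring, and they carry no bond that changes.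

Now the changes. C4-C8 breaks and C9-C8 breaks in the same step, and C8 keeps O2 as its one neighbour. That pair of atoms departs as carbon monoxide. C8-O2, a double bond in the ketone, is drawn there as a triple bond, with a formal negative charge on C8 and a formal positive charge on O2. In the carbon framework, C4-C3 rises to a double bond, C7-C9 rises to a double bond, and C3-C7 drops to a single bond. As for bonds to be made, the drawing has none between atoms that were apart in the reactant: each remaining change is a change of order between atoms already bonded.

What is new in `[CH2:9]=[C:7](C)[C:3](=[CH2:4])C1CCCC1` is an open chain of four carbons, C4, C3, C7 and C9, with a double bond at each end, so that C4 and C9 are now methylene ends.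

Both barriers count from the reactant at its lowest located minimum, at B3LYP-D3(BJ)/def2-SVP, with geometries and harmonic frequencies of that level, as an ideal gas at 298.15 K and 1 atm; in this class one molecule passes through the saddle point. Added here are the changes in zero-point energy and thermal enthalpy and the entropy term, which is minus the temperature times the change in entropy. The barrier goes from 56.4 kcal/mol in electronic energy to 54.3 kcal/mol in free energy: by -2.1 kcal/mol. One molecule keeps its translation and nearly all its rotation: the entropy term alone comes to -0.2 kcal/mol. Four in five of 383 counted reactions of the class show a correction from -3.6 kcal/mol to -2.4 kcal/mol, median -3.0 kcal/mol; here it lies over that range. Taking 3.0 kcal/mol off the electronic barrier of each of these reactions gave the one in free energy to within 0.6 kcal/mol in at least four cases in five: the margin to keep. Here: 56.4 kcal/mol less 3.0 kcal/mol leaves 53.4 kcal/mol, against 54.3 kcal/mol computed: 0.9 kcal/mol apart, outside the margin.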